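No number of the calculation lay before the forecaster, only the drawn step with its changing bonds: `CC/[CH:1]=[N+:8](/C)[CH2-:2].C[C:6]#[C:7]C=O>>CC[C@@H:1]1[N:8](C)[CH2:2][C:7](C=O)=[C:6]1C`.

The step drawn here, read from left to right, is a 1,3-dipolar cycloaddition of an azomethine ylide to an alkyne.

Partner A is `[CH2-:2]/[N+:8](C)=[CH:1]\CC`, which bears C1, C2 and N8, and partner B is `C[C:6]#[C:7]C=O`, which bears C6 and C7.

What do the structures show? In partner A, N8 carries the formal positive charge and a methyl group. Its neighbour C2 is a methylene end with the formal negative charge, and its other neighbour C1 bears an ethyl group. In partner B, C6 bears a methyl group and C7 bears the aldehyde group, with the triple bond between them. Two bonds form, C1-C6 and C2-C7. The product is a ring of five atoms with a double bond between C6 and C7, and the C1-N8 double bond has become a single bond.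

How high should the barrier be? The forecaster reasoned that the alkyl groups of partner A would lift its occupied orbital and that the aldehyde group would pull down the empty orbital of partner B. It judged that such a well-matched pair would have a low barrier. It assumed that little further entropy would be lost from the complex onward. The bending of the linear alkyne carbons was expected to add to the barrier, and the methyl group on C6 was expected to add a small penalty next to the ethyl group on C1.

How long should the two contacts be, and how early should the transition state come? The forecaster reasoned that the aldehyde group would make C6 the electrophilic end of the alkyne. It expected C1 to pair with C6 and the C1-C6 contact to be the shorter one. C2-C7 was expected to lag because C7 would gain little from attack. Both contacts should still be long because the new bonds of an exothermic step with a well-matched pair should only be beginning to form at the saddle point. That would make the transition state early.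

Now the energy of the climb. The setting, unless another is named: free energy (low modes after Grimme, 1 atm), ωB97M-V/def2-TZVP//B3LYP-D3(BJ)/def2-SVP, the gas phase, with a barrier measured from the complex of the two partners. With the saddle point and the minima on both sides kept as optimised at B3LYP-D3(BJ)/def2-SVP, the barrier in free energy (low modes after Grimme, 1 atm) above the complex of the two partners in the gas phase comes to 3.1 kcal/mol at B3LYP-D3(BJ)/def2-SVP, 2.0 kcal/mol at B3LYP-D3(BJ)/6-31G(d), 3.5 kcal/mol at B3LYP-D3(BJ)/def2-TZVP, 4.1 kcal/mol at ωB97X-D/6-311+G(d,p) and 4.0 kcal/mol at ωB97M-V/def2-TZVP. The blind forecast of 13.0 kcal/mol for the barrier in free energy (low modes after Grimme, 1 atm) above the complex of the two partners at ωB97M-V/def2-TZVP//B3LYP-D3(BJ)/def2-SVP in the gas phase turned out 9.0 kcal/mol too high.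

How long is the C1-C6 contact at the top of that climb? The optimised structure has C1-C6 at 2.32 Å at the transition state. The forecast of 2.22 Å for C1-C6 turned out 0.10 Å too short, which counts as a hit.

And the C2-C7 contact? The computed structure has C2-C7 at 2.76 Å. The forecast of 2.36 Å for C2-C7 turned out 0.40 Å too short. For scale, the finished ring has C1-C6 at 1.51 Å at the product end of the path and C2-C7 at 1.50 Å.

What does reaching this geometry cost each partner? The electronic distortion energy of partner A at B3LYP-D3(BJ)/def2-SVP in the gas phase, 6.0 kcal/mol, and that of partner B, 6.9 kcal/mol, are about the same. Beside these costs the calculation holds an electronic interaction energy of -22.3 kcal/mol between the two distorted partners at the transition state at B3LYP-D3(BJ)/def2-SVP in the gas phase.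

How far have the new bonds come? By bond order is meant the Wiberg bond order in the IAO basis, by charge the IAO charge, at B3LYP-D3(BJ)/def2-SVP. The two contacts show a C1-C6 bond order of 0.26 at the transition state and a C2-C7 bond order of 0.11. C1-C6 stands at 22% of its change in bond order, and C2-C7 stands at 9% of its change in bond order. The path runs in one stage, and along the path C2-C7 lags behind C1-C6. The two forming bonds have made 15% of their change in bond order on average at the transition state. The blind forecast that the transition state would be early holds: this is an early transition state.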